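The bonds to be made in `C1C[N+:8]([O-:5])=[CH:6]C1.COC(=O)[C:9]#[N:1]>>COC(=O)[C:9]1=[N:1][C@H:6]2CCC[N:8]2[O:5]1` are C6-N1 and O5-C9. The step drawn here, read from left to right, is a 1,3-dipolar cycloaddition of a nitrone to a cyano group. The nitrone is a five-membered ring of N8, C6 and three methylene carbons. N8 bears the formal positive charge and carries O5, which bears the formal negative charge. N8 is also double-bonded to C6, a ring carbon with one hydrogen. In the other molecule, C9 is triple-bonded to N1, and its remaining bond goes to the carbonyl carbon of a methyl ester group. C6-N8 drops to a single bond, and N1-C9 drops to a double bond. Neither formal charge remains in the product, where C9, N1, C6, N8 and O5 make up a new five-membered ring. That ring shares C6-N8 with the original ring. C6, bonded in the product to its hydrogen, N1, N8 and a methylene carbon, is a stereocentre with the configuration as drawn. Nothing was optimised in a solvent model: the gas-phase geometries are kept, and the energy in such a model is computed on them as they are; the level is B3LYP-D3(BJ)/def2-SVP throughout, and the kind of energy is electronic; every barrier is taken from the separated molecules. In the gas phase this step's barrier is 4.0 kcal/mol; in a conductor-like polarizable continuum model of acetonitrile it is 7.0 kcal/mol: the change of medium shifts the barrier by +3.0 kcal/mol. With 56 steps of this class counted, this change of medium moves the barrier by +4.1 kcal/mol in the median; +1.6 kcal/mol to +6.2 kcal/mol covers eight of ten steps; this step, itself counted, lies within that span. When a further step of the class is taken up, the barrier in the conductor-like model of acetonitrile is estimated as the one in the gas phase plus 4.1 kcal/mol; that estimate has a margin of 2.5 kcal/mol (so far does the span reach from its median); the margin speaks of the shift alone and leaves open whether the continuum model is right; the margin of this class is larger than half of its median shift (2.5 kcal/mol against 4.1 kcal/mol): in eight of ten counted steps the barrier shifts the same way, by +1.6 kcal/mol at one end and +6.2 kcal/mol at the other. This step's barrier by the rule is 4.0 kcal/mol plus 4.1 kcal/mol, which is 8.1 kcal/mol; computed in the conductor-like model of acetonitrile, the barrier is 7.0 kcal/mol; the two lie 1.1 kcal/mol apart, inside the margin; the barrier in the gas phase, left as it is, lies 3.0 kcal/mol from the value computed in the conductor-like model of acetonitrile.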